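`N[C:8](O)=[O:7].[CH3:6][CH:9]=[CH2:4]`

Student: How high is the barrier for this step, and how far does the number differ from one level of theory to the next?

Tutor: Let us start with the bonds, and take them patiently. C8-C4 forms, O7-H6 forms, and C6-H6 breaks. Alongside these, C8-O7 drops to a single bond, C9-C4 drops to a single bond, and C6-C9 rises to a double bond. Here is what that means for the molecules: `N[C:8](=[O:7])O` and `[CH2:4]=[CH:9][CH3:6]` give `[CH2:6]=[CH:9][CH2:4][C:8](N)(O)[OH:7]`. The hydrogen H6 leaves the methyl carbon C6 and ends on the carbonyl oxygen O7, while the terminal carbon C4 attaches to the carbonyl carbon C8. At the saddle point, the reacting atoms C8, O7, H6, C6, C9 and C4 form a ring of six atoms.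

The saddle point and the minima on both sides were optimised at B3LYP-D3(BJ)/def2-SVP, and every other level is a single point on those geometries. That leaves three questions. How high is the saddle point at the level of its own geometry? What do the other levels give? And how large is each shift?

Energies are given in electronic energy at B3LYP-D3(BJ)/def2-SVP in the gas phase, unless something else is named, and a barrier is counted from the separated molecules. For the level of the geometry, the calculation gives this step a 50.3 kcal/mol barrier in electronic energy above the separated molecules at B3LYP-D3(BJ)/def2-SVP in the gas phase. The next single point assigns the step a 53.8 kcal/mol barrier in electronic energy above the separated molecules at M06-2X/def2-TZVP//B3LYP-D3(BJ)/def2-SVP in the gas phase. The other single point assigns it a 55.3 kcal/mol barrier in electronic energy above the separated molecules at ωB97M-V/def2-TZVP//B3LYP-D3(BJ)/def2-SVP in the gas phase.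

Now for the shifts, taken in that same order. In electronic energy in the gas phase, the change from B3LYP-D3(BJ)/def2-SVP to M06-2X/def2-TZVP//B3LYP-D3(BJ)/def2-SVP raises the barrier, counted from the separated molecules, by 3.5 kcal/mol. For the other single point, in electronic energy in the gas phase, the change from B3LYP-D3(BJ)/def2-SVP to ωB97M-V/def2-TZVP//B3LYP-D3(BJ)/def2-SVP raises the barrier, counted from the separated molecules, by 5.0 kcal/mol.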